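Question: how does the barrier for the splitting of the four-membered lactam `C[C@H:5]1[CH2:7][C:8](=O)[NH:6]1` into `C=CC` and `N=C=O` move when the level of theory is changed while the geometries are kept?

Answer. Two ring bonds have to go: C7-C8 breaks, and C5-N6 breaks. In the labelled reactant `C[C@@H:5]1[NH:6][C:8](=O)[CH2:7]1`, C5 carries the methyl group and is joined to N6 and to C7. C8 is the carbonyl carbon and is joined to N6 and to C7. With the two breaking bonds gone, C5 and C7 stay joined in one fragment, where C5-C7 rises to a double bond. C8 and N6 stay joined in the other fragment, where C8-N6 rises to a double bond. No new bond between separate atoms is made, and the whole change reads `C[C@@H:5]1[NH:6][C:8](=O)[CH2:7]1>>C[CH:5]=[CH2:7].O=[C:8]=[NH:6]`. At the saddle point the reacting atoms C5, N6, C8 and C7 form a ring of four atoms. The saddle point and the minima on both sides of it were optimised at B3LYP-D3(BJ)/def2-SVP; each further level is a single point on those structures.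

Three things are open. How high is the climb to this saddle point at the level that gave the geometries? What do the other functionals give for it? What does the dispersion term contribute?

A convention is needed here: energies are given in electronic energy at B3LYP-D3(BJ)/def2-SVP in the gas phase, unless something else is named, and a barrier is counted from the minimum at the reactant end of the path. For the climb itself, the calculation gives this result: with the saddle point and the minima on both sides kept as optimised at B3LYP-D3(BJ)/def2-SVP, the barrier in electronic energy above the minimum at the reactant end of the path in the gas phase comes to 50.1 kcal/mol at B3LYP/def2-SVP, 52.2 kcal/mol at M06-2X/def2-TZVP and 49.7 kcal/mol at B3LYP-D3(BJ)/def2-SVP.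

The energy of the products against the lactam is the next point. The calculation gives a reaction energy of 12.9 kcal/mol in electronic energy between the minima at the two ends of the path at B3LYP-D3(BJ)/def2-SVP in the gas phase. Leaving out the dispersion term gives a reaction energy of 11.5 kcal/mol in electronic energy between the minima at the two ends of the path at B3LYP/def2-SVP//B3LYP-D3(BJ)/def2-SVP in the gas phase. The remaining functional gives a reaction energy of 11.0 kcal/mol in electronic energy between the minima at the two ends of the path at M06-2X/def2-TZVP//B3LYP-D3(BJ)/def2-SVP in the gas phase.

Now the shifts of the climb against the level of the geometries. For the dispersion term, at B3LYP-D3(BJ)/def2-SVP, in electronic energy, the D3(BJ) dispersion term moves the barrier, counted from the minimum at the reactant end of the path, by 0.3 kcal/mol, which counts as about the same. For the other functional with its own basis set, going from B3LYP-D3(BJ)/def2-SVP to M06-2X/def2-TZVP//B3LYP-D3(BJ)/def2-SVP, in electronic energy in the gas phase, raises the barrier, counted from the minimum at the reactant end of the path, by 2.5 kcal/mol.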